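`CC(=O)c1ccc([C@H:5]2[CH:1]=[CH:7][CH2:2][O:4][S@@:6]2=O)cc1>>CC(=O)c1ccc(/[CH:5]=[CH:1]/[CH:7]=[CH2:2])cc1.O=[S:6]=[O:4]`

`C[C@@H:5]1[CH:1]=[CH:7][CH2:2][O:4][S@:6]1=O>>C/[CH:5]=[CH:1]/[CH:7]=[CH2:2].O=[S:6]=[O:4]`

Taken from left to right as drawn, the one reaction is a retro-hetero-Diels-Alder loss of sulfur dioxide from a sultine to a diene and so is the other.

The single change between the two structures is the group on C5: a 4-acetylphenyl group in the 4-acetylphenyl member, a methyl group in the methyl member. On the left-hand side of each reaction stands one molecule, a sultine with a six-membered ring that runs through C5, C1, C7, C2, O4 and S6 and back to C5; S6 also carries a doubly bonded oxygen outside the ring, and the ring's carbon-carbon double bond joins C1 and C7. On the right-hand side stand two molecules: an open-chain diene that holds C5, C1, C7 and C2, and sulfur dioxide, which holds S6 and O4. In both members, C5-S6 breaks and C2-O4 breaks. C5-C1 rises to a double bond. C7-C2 rises to a double bond. O4-S6 rises to a double bond. C1-C7 drops to a single bond. The varied group stands on C5 on both sides, directly on an atom whose bonds change: on the left-hand side on the ring carbon bonded to S6, on the right-hand side on the terminal carbon of the diene, at the end opposite the methylene end C2. In the 4-acetylphenyl member a carbon of the benzene ring is the atom bonded to C5, and the acetyl group stands further off, at the para position of that ring.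

Either member's reaction energy is a difference between the separate, relaxed molecules of the two sides: right-hand side less left-hand side; the level B3LYP-D3(BJ)/def2-SVP and the gas phase are common to the four reaction energies; the same structures, optimised at B3LYP-D3(BJ)/def2-SVP, are used for both kinds of energy, and the harmonic frequencies come from that level; reaction energies are ranked with their signs, the more negative being the lower, and not ranked at 1.0 kcal/mol or less apart; free energy is meant at 298.15 K, with each molecule as an ideal gas at 1 atm; both reactions split one molecule into two; the entropy gained with the new free motion enters only the free energy, with a minus sign.

In electronic energy the reaction energy of the 4-acetylphenyl member is 10.9 kcal/mol and that of the methyl member 14.0 kcal/mol: a difference of 3.1 kcal/mol, and the 4-acetylphenyl member lies lower.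

For the reaction energy in free energy the calculation returns -5.4 kcal/mol for the 4-acetylphenyl member and -2.9 kcal/mol for the methyl member; the difference comes to 2.5 kcal/mol, and the lower value belongs to the 4-acetylphenyl member.

The difference, the methyl member's reaction energy less the 4-acetylphenyl member's, is itself a reaction energy: that of a formal exchange, the methyl member's reaction run forwards and the 4-acetylphenyl member's run backwards.

Between electronic energy and free energy the shifts in reaction energy are -16.3 kcal/mol for the 4-acetylphenyl member, -16.9 kcal/mol for the methyl member; that takes the difference from +3.1 kcal/mol to +2.5 kcal/mol: a change of 0.6 kcal/mol.

From 221 reactions of this class 240 pairs were formed and counted: the median shift of a reaction energy is 16.3 kcal/mol in size, the median change of a difference 0.4 kcal/mol; eight in ten differences change by 0.7 kcal/mol or less; for the 132 pairs that can be ranked in electronic energy, the ranking in free energy is the same in 121, reversed in none and too close to call in 11; that count includes this pair.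

If the pair is a new one of this class, take the difference as it stands in electronic energy and use that value in free energy: eight pairs out of ten stay within 0.7 kcal/mol; the lower member stays the lower in 121 of 132 pairs that can be ranked; one reaction energy alone shifts by 16.3 kcal/mol in the median, at least double the 0.4 kcal/mol of a difference; agreement between the two settings is counted; the accuracy of the harmonic treatment is a separate matter.

This pair's own difference changes by 0.6 kcal/mol between the two settings, within the rule's 0.7 kcal/mol; and the 4-acetylphenyl member keeps the lower reaction energy from electronic energy to free energy.

How often such an estimate holds was counted on some computed cases of the class; for further cases it may hold less often.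

The def2-SVP basis is too small for the bonds of oxidised sulfur. B3LYP-D3(BJ)/def2-SVP puts the electronic reaction energies too high: on the same geometries ωB97M-V/def2-TZVP gives +6.0 kcal/mol for the 4-acetylphenyl member and +7.9 kcal/mol for the methyl member.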